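`c1ccc([N+:9](=[CH2:5])[O-:7])cc1.O=C1OC[CH:1]=[CH:8]1`

Five atoms make up the ring where the bonds change: C5, N9, O7, C1 and C8. Note to self: always draw the two reactions out. Phenyl member: `c1ccc([N+:9](=[CH2:5])[O-:7])cc1.O=C1OC[CH:1]=[CH:8]1>>O=C1OC[C@H:1]2[O:7][N:9](c3ccccc3)[CH2:5][C@@H:8]12`. Ethyl member: `CC[N+:9](=[CH2:5])[O-:7].O=C1OC[CH:1]=[CH:8]1>>CC[N:9]1[CH2:5][C@@H:8]2C(=O)OC[C@@H:1]2[O:7]1`. Reading the drawings, C5-C8 forms and O7-C1 forms, and these two new bonds close the ring. C5-N9 drops to a single bond, and so does C8-C1. The alkene partner is `O=C1[CH:8]=[CH:1]CO1` in both members; C8 is the alkene carbon joined to the carbonyl carbon, and C1 is the one joined to the ring methylene.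

The one change is the group on N9: phenyl in `[CH2:5]=[N+:9]([O-:7])c1ccccc1`, ethyl in `[CH2:5]=[N+:9]([O-:7])CC`. N9 itself takes on no new bond, but it is bonded to C5 and to O7, and each of those atoms does. So the group stands on the middle atom, next to both atoms that gain a bond.

Open questions. What does swapping this group do to the barrier, and in which direction? Does either new bond respond at the transition state? Where does each step end?

Convention for these notes: barriers are counted from the separated molecules; unless something else is named they are given in electronic energy, in the gas phase, at ωB97M-V/def2-TZVP//B3LYP-D3(BJ)/def2-SVP. As computed, going from the ethyl member to the phenyl member lowers the barrier in electronic energy above the separated molecules at ωB97M-V/def2-TZVP//B3LYP-D3(BJ)/def2-SVP in the gas phase by 3.4 kcal/mol, from 7.6 kcal/mol to 4.2 kcal/mol.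

Now each member's transition state, exo in both cases. For the bonds, charges are IAO charges and bond orders are Wiberg bond orders in the IAO basis, at B3LYP-D3(BJ)/def2-SVP. O7 is the atom joined to N9 that ends up bonded to the alkene, so start there. How far has O7-C1 come? In the optimised structures, O7-C1 has made 38% of its change in bond order at the transition state of the phenyl member, and O7-C1 has made 43% of its change in bond order at the transition state of the ethyl member.

Within each member, which new bond has come further? At the transition state of the phenyl member, O7-C1 and C5-C8 are about equally far along, and at the transition state of the ethyl member, O7-C1 and C5-C8 are about equally far along.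

Side by side, the two members are about the same in the share of its change in bond order that C5-C8 has made, the charge on C5, the charge on O7, the charge on C8 and the charge on C1, all at the transition state.

Where does each step end? In the calculation, the reaction energy in electronic energy between the separate, relaxed molecules of the two sides at ωB97M-V/def2-TZVP//B3LYP-D3(BJ)/def2-SVP in the gas phase for the ethyl member, -34.7 kcal/mol, is higher than that for the phenyl member, -37.2 kcal/mol.

Back to the barriers for a closing check: the barrier in electronic energy above the separated molecules at B3LYP-D3(BJ)/def2-SVP in the gas phase for the phenyl member, -1.0 kcal/mol, is lower than that for the ethyl member, 3.3 kcal/mol.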